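On the board we have an open chain: a formamide whose nitrogen carries a methylene group, then a carbinol carbon bearing a hydroxyl group and a terminal methyl group. The labelled reaction is `O[C@@H](CN[CH:4]=[O:2])[CH3:8]>>O[C@H]1CN[C@H:4]([OH:2])[CH2:8]1`. In the product a five-membered ring with one nitrogen stands drawn, and the former carbonyl oxygen is a hydroxyl group. C8-C4 forms, O2-H8 forms, and C8-H8 breaks.

The Wiberg bond orders (IAO basis, at B3LYP-D3(BJ)/def2-SVP) of the bonds that change, each at the reactant end of the path, at the transition state and at the product end: C8-C4 0.00, 0.21, 0.96; O2-H8 0.00, 0.57, 0.87; C8-H8 0.96, 0.22, 0.00; C4-O2 1.74, 1.17, 0.96.

C8-H8 is a bond of the methyl group, and C8-C4 joins that methyl carbon to the formyl carbon; the calculation finds that at the transition state C8-H8, which breaks, has gone through 77% of its change in bond order, the most among the bonds that form or break, and C8-C4, which forms, through 22%, the least. C8-H8 makes up 68% of the stretching of the three forming and breaking bonds in the transition state's imaginary mode (1431i cm-1): the largest share.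

The IAO charges on the named atoms, at B3LYP-D3(BJ)/def2-SVP, in e, again at the reactant end of the path, the transition state and the product end: C8 -0.39, -0.64, -0.29; H8 0.13, 0.33, 0.33; O2 -0.47, -0.52, -0.53; C4 0.30, 0.31, 0.19.

C8 is the methyl carbon at the chain's end, next to the carbinol carbon, and it becomes a ring methylene in the product. We see in the computed charges that at the transition state C8 is more negative than at the reactant end of the path, by 0.25 e, and than at the product end, by 0.35 e. H8 is the methyl hydrogen that ends on the carbonyl oxygen O2, and the largest shift toward positive charge among the named atoms on the way to the transition state is H8's: 0.20 e.

Reactant end of the path, transition state, product end: in that order, the sum of the Wiberg orders of the changing bonds that end at one atom: C8 (C8-C4 and C8-H8): 0.96, 0.43, 0.96, the transition state's the lowest of the three; H8 (O2-H8 and C8-H8): 0.96, 0.79, 0.87, the transition state's neither the lowest nor the highest of the three by as much as 0.10. Where a labelled atom with two or more changing bonds is more negative at the transition state than at either end of the path, the sum of these bonds' orders is lowest at the transition state, by 0.10 or more against both ends, in 95 of every 100 such atoms in the steps computed for this set as this one was, neither lowest nor highest by that much in 5, and highest in 0; C8 belongs to the 95 with the lowest sum at the transition state.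

The reacting atoms C8, H8, O2 and C4 form a ring of four atoms at the transition state, and for this passage of the methyl group onto the formyl group the calculation gives a barrier of 85.4 kcal/mol in electronic energy above the minimum at the reactant end of the path at ωB97M-V/def2-TZVP//B3LYP-D3(BJ)/def2-SVP in the gas phase.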